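`FC(F)(F)/[CH:2]=[CH:5]/[CH2:7][Si:8](F)(F)F>>FC(F)(F)[C@@H:2]([CH:5]=[CH2:7])[Si:8](F)(F)F`

`FC(F)(F)c1cccc(/[CH:2]=[CH:5]/[CH2:7][Si:8](F)(F)F)c1>>FC(F)(F)c1cccc([C@@H:2]([CH:5]=[CH2:7])[Si:8](F)(F)F)c1`

One class holds both reactions shown: taken from left to right as drawn, either one is a 1,3-silyl shift of an allylsilane.

Common to both reactions: the three chain carbons C2, C5 and C7, plus Si8 with its three fluorines. The trifluoromethyl member and the 3-(trifluoromethyl)phenyl member carry the same labels on these atoms, and one account of the bonds covers both.

Left-hand side of each: a single molecule. C2 and C5 are joined by a double bond, each with one hydrogen, and C7 is a methylene carbon between C5 and Si8. Right-hand side of each: a single molecule again, an isomer of the left-hand one, with Si8 on C2 and a terminal methylene at C7. C2 is now a stereocentre, drawn with a hydrogen, Si8, C5 and the varied group.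

Bond changes: the right-hand side has Si8-C2, absent on the left, and Si8-C7 is gone. C5-C7 rises to a double bond, and C2-C5 drops to a single bond.

The one group changed is the one on C2, an atom whose bonds change, and it stands on C2 on both sides. In the trifluoromethyl member, the carbon of the trifluoromethyl group is bonded directly to C2. In the 3-(trifluoromethyl)phenyl member, a ring carbon is bonded to C2, and the trifluoromethyl group is further off, at the meta position of that ring.

Lower means further towards the negative; at 1.0 kcal/mol or less apart, two reaction energies are too close to call; one definition serves both members: right-hand side less left-hand side, taken between the reactant and the product, each at its lowest located minimum; the reaction energies compared are electronic ones, from the single level B3LYP-D3(BJ)/def2-SVP; reactants and products keep their gas-phase structures, and the solvent model is applied to these in a single-point calculation.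

The trifluoromethyl member's reaction energy in the gas phase amounts to 2.5 kcal/mol, the 3-(trifluoromethyl)phenyl member's to 6.0 kcal/mol: the trifluoromethyl member is lower in reaction energy by 3.5 kcal/mol.

The reaction energies in a conductor-like polarizable continuum model of toluene are 3.2 kcal/mol (the trifluoromethyl member) and 6.5 kcal/mol (the 3-(trifluoromethyl)phenyl member); the difference comes to 3.3 kcal/mol, and the lower value belongs to the trifluoromethyl member.

The difference, the 3-(trifluoromethyl)phenyl member's reaction energy less the trifluoromethyl member's, is itself a reaction energy: that of a formal exchange, the 3-(trifluoromethyl)phenyl member's reaction run forwards and the trifluoromethyl member's run backwards.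

On going from the gas phase to the conductor-like model of toluene the reaction energy of the trifluoromethyl member shifts by +0.7 kcal/mol, the one of the 3-(trifluoromethyl)phenyl member by +0.5 kcal/mol; the difference reads +3.5 kcal/mol in the gas phase and +3.3 kcal/mol in the conductor-like model of toluene and so changes by 0.2 kcal/mol.

For 241 pairs from 183 reactions of the class, a pair's difference changes by a median of 0.1 kcal/mol, against 0.1 kcal/mol for a reaction energy alone, both as sizes; in eight pairs out of ten the change is 0.3 kcal/mol or less; a lower member can be named in the gas phase in 133 pairs: in the conductor-like model of toluene the same member is lower in 127, the other in none, and the call is too close in 6; this pair is part of that count.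

If a further pair from the class is to be judged, take the difference in the conductor-like model of toluene to be its value in the gas phase: within 0.3 kcal/mol of that value eight times out of ten; the lower member stays the lower in 127 of 133 pairs that can be ranked; for a single reaction energy the median shift, 0.1 kcal/mol, is not above the 0.1 kcal/mol by which a difference changes; whether the continuum model is right in itself, these counts do not say.

The rule, applied to this pair, misses by 0.2 kcal/mol, within the 0.3 kcal/mol allowed; in the gas phase as in the conductor-like model of toluene, the lower reaction energy belongs to the trifluoromethyl member.

How often such an estimate holds was counted on some computed cases of the class; for further cases it may hold less often.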